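The forecaster thought of a strong donor meeting a poor acceptor. I write the drawing down before I go on: `C/[N:8]=[N+:4](\C)[N-:9]C.C1CC1[C:7]#[CH:2]>>C[N:8]1[N:4](C)[N:9](C)[C:7](C2CC2)=[CH:2]1`. As drawn, from left to right, this step is a 1,3-dipolar cycloaddition of an azimine to an alkyne. Partner A is `C/[N:8]=[N+:4](\C)[N-:9]C`, which bears N4, N8 and N9, and partner B is `[CH:2]#[C:7]C1CC1`, which bears C2 and C7.

I read the atoms one at a time. N8 carries a methyl group and is drawn double to N4. N4 carries a methyl group and the positive charge. N9 carries a methyl group and the negative charge. C2 is the terminal alkyne carbon, with its hydrogen. C7 is the internal alkyne carbon and bears the cyclopropyl ring. Two bonds form: N8-C2 and N9-C7. That closes a ring of five atoms, made of N8, N4, N9, C7 and C2. N8-N4 drops to a single bond. C2-C7 is drawn triple on the left and double on the right. The three methyl groups and the cyclopropyl ring stay outside the new ring. That much I can read off the drawing.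

Now the forecast, step by step. The forecaster reasoned that methyl groups on an all-nitrogen dipole would raise its energy. It reasoned that the dipole would be a good donor toward the alkyne. The forecaster thought the alkyne would be only weakly activated. The forecaster inferred its barrier from that pairing. Next came the two ends. The forecaster mistook N9 for the more nucleophilic end, though in this azimine N8 and N9 are equivalent by resonance. It reasoned that the cyclopropyl group would make C7 harder to reach. The forecaster pictured N8 approaching the open carbon C2. It expected N8-C2 to be somewhat more advanced than N9-C7. The forecaster judged that both distances would suit a point midway along the path. It concluded that the transition state would be central.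

Now I open the saddle point of the calculation. I take the terminal carbon to begin with. The optimised structure has an N8-C2 distance of 2.08 Å at the transition state. The forecast of 2.20 Å for N8-C2 came out 0.12 Å too long, which counts as a hit. I move to the carbon with the cyclopropyl ring and find an N9-C7 distance of 2.22 Å. For this second contact, the forecast of 2.35 Å for N9-C7 came out 0.13 Å too long, which counts as a hit. I set the two side by side: N8-C2 at the transition state, 2.08 Å, is shorter than N9-C7, 2.22 Å. The finished ring has an N8-C2 distance of 1.40 Å at the product end of the path and an N9-C7 distance of 1.45 Å.

How much bonding stands at the saddle point? By bond order is meant the Wiberg bond order in the IAO basis, by charge the IAO charge, at B3LYP-D3(BJ)/def2-SVP. The new contacts show an N8-C2 bond order of 0.38 at the transition state and an N9-C7 bond order of 0.31. Of the old bonds I read an N8-N4 bond order of 1.28 and an N4-N9 bond order of 1.32. The alkyne carbons have a C2-C7 bond order of 2.43. I want the share of the way covered. N8-C2 has covered 34% of the way to its product bond order. N9-C7 has covered 31% of the way to its product bond order. At the transition state, N8-C2 and N9-C7 are about equally far along. On average the two forming bonds stand at 33% of their change in bond order at the transition state. Where does that put the saddle point? The blind forecast that the transition state would be central does not hold: the transition state is early. And the path as a whole? The path has a single stage.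

I check the charge next. Partner A has given up 0.08 e of charge at the transition state, and partner B has taken up 0.08 e of charge at the transition state.

Now the energy. What follows is free energy (low modes after Grimme, 1 atm) at ωB97M-V/def2-TZVP on geometries from B3LYP-D3(BJ)/def2-SVP in the gas phase wherever nothing else is named, with each barrier counted from the complex of the two partners. The bill opens with 18.3 kcal/mol of electronic energy to distort partner A into its transition-state shape at B3LYP-D3(BJ)/def2-SVP in the gas phase. Next comes 11.2 kcal/mol of electronic energy to distort partner B into its transition-state shape at B3LYP-D3(BJ)/def2-SVP in the gas phase. The two partners then meet with an electronic interaction energy of -14.5 kcal/mol between the two distorted partners at the transition state at B3LYP-D3(BJ)/def2-SVP in the gas phase.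

The whole step comes with a reaction energy of -36.5 kcal/mol in free energy (low modes after Grimme, 1 atm) between the minima at the two ends of the path at ωB97M-V/def2-TZVP//B3LYP-D3(BJ)/def2-SVP in the gas phase.

One question remains: how high is the climb from the complex? With the saddle point and the minima on both sides kept as optimised at B3LYP-D3(BJ)/def2-SVP, the barrier in free energy (low modes after Grimme, 1 atm) above the complex of the two partners in the gas phase comes to 23.6 kcal/mol at B3LYP-D3(BJ)/def2-SVP, 25.2 kcal/mol at B3LYP/6-31G(d), 21.8 kcal/mol at PBE0-D3(BJ)/def2-SVP, 26.2 kcal/mol at ωB97X-D/def2-SVP and 26.0 kcal/mol at ωB97M-V/def2-TZVP. The blind forecast of 22.0 kcal/mol for the barrier in free energy (low modes after Grimme, 1 atm) above the complex of the two partners at ωB97M-V/def2-TZVP//B3LYP-D3(BJ)/def2-SVP in the gas phase came out 4.0 kcal/mol too low.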